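The forecaster could see the structures, the bonds that change, the level, the medium and the question asked; it could see no number from the calculation. The reaction as drawn is `CN(C)C(=O)[C@@]1(C)C[C@H:1]2[N:4]=[N:8][C@@H:3]1[CH:9]=[N:6]2>>CN(C)C(=O)[C@@]1(C)C[CH:1]=[N:6][CH:9]=[CH:3]1.[N:8]#[N:4]`. As drawn, from left to right, this step is a retro-Diels-Alder loss of dinitrogen from the bicyclic adduct of an azine and an alkene.

In the reactant, three bridges join C1 and C3. The first is the pair N4 and N8, joined by a double bond, with N4 bonded to C1 and N8 bonded to C3. The second is the imine unit, with N6 bonded to C1 and C9 bonded to C3. The third runs through a methylene carbon on C1 and a quaternary carbon on C3, and that quaternary carbon carries a methyl group and the dimethylamide group. Two bonds break, C3-N8 and N4-C1. C1-N6 rises to a double bond, C3-C9 rises to a double bond, N6-C9 drops to a single bond, and N8-N4 rises to a triple bond. Dinitrogen leaves, and a six-membered ring with one nitrogen remains.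

The forecaster reasoned that the loss of dinitrogen and the new conjugation between C1-N6 and C3-C9 would provide an enormous driving force. It reasoned that this force should pull the transition state toward the reactant side. The forecaster judged that the geometric distortion would be enough to make the transition state central. The forecaster expected C3-N8 to be the longer breaking bond at the transition state and N4-C1 to be a little shorter. It reasoned that developing character at C3 would spread onto the neighbouring carbon-nitrogen double bond. It thought that N6 would stabilise C1 in a comparable but somewhat weaker way. The forecaster argued that an extrusion giving a conjugated ring should be considerably easier than one giving a saturated ring. From that comparison the forecaster inferred a single figure for the barrier.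

The two breaking bonds begin with a C3-N8 distance of 1.51 Å at the reactant end of the path and an N4-C1 distance of 1.51 Å. The calculation has a C3-N8 distance of 1.87 Å at the transition state. The forecast of 2.20 Å for C3-N8 was 0.33 Å too long. The optimised structure has an N4-C1 distance of 1.78 Å. The forecast of 2.10 Å for N4-C1 was 0.32 Å too long. C3-N8 at the transition state, 1.87 Å, is longer than N4-C1, 1.78 Å.

The energy of the step comes next. The level is ωB97M-V/def2-TZVP//B3LYP-D3(BJ)/def2-SVP in the gas phase and the energies are given in electronic energy, unless something else is named; a barrier is counted from the reactant at its lowest located minimum. The overall change is a reaction energy of -35.0 kcal/mol in electronic energy between the separate, relaxed molecules of the two sides at ωB97M-V/def2-TZVP//B3LYP-D3(BJ)/def2-SVP in the gas phase. The medium enters through continuum models. Going from the gas phase to the SMD (solvation model based on density) continuum model of toluene at B3LYP-D3(BJ)/def2-SVP, in electronic energy, raises the barrier, counted from the reactant at its lowest located minimum, by 1.6 kcal/mol. Going from the gas phase to the SMD (solvation model based on density) continuum model of acetonitrile at B3LYP-D3(BJ)/def2-SVP, in electronic energy, raises the barrier, counted from the reactant at its lowest located minimum, by 3.4 kcal/mol. For the barrier itself, the barrier in electronic energy above the reactant at its lowest located minimum in the gas phase, always with the saddle point and the minima on both sides as optimised at B3LYP-D3(BJ)/def2-SVP, comes to 8.1 kcal/mol at B3LYP-D3(BJ)/def2-SVP, 8.0 kcal/mol at B3LYP/6-31G(d), 13.2 kcal/mol at ωB97X-D/def2-SVP, 12.3 kcal/mol at ωB97X-D/def2-TZVP and 12.2 kcal/mol at ωB97M-V/def2-TZVP. The blind forecast of 26.0 kcal/mol for the barrier in electronic energy above the reactant at its lowest located minimum at ωB97M-V/def2-TZVP//B3LYP-D3(BJ)/def2-SVP in the gas phase was 13.8 kcal/mol too high.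

The look of the transition state is the remaining question. By bond order is meant the Wiberg bond order in the IAO basis, by charge the IAO charge, at B3LYP-D3(BJ)/def2-SVP. The two breaking bonds appear with C3-N8 with a bond order of 0.56 at the transition state and N4-C1 with a bond order of 0.60. The ring and the departing nitrogen pair have C3-C9 with a bond order of 1.26, C1-N6 with a bond order of 1.26 and N8-N4 with a bond order of 2.34. The ring also has N6-C9 with a bond order of 1.58. The path runs in one stage. C3-N8 has made 41% of its change in bond order at the transition state, and N4-C1 has made 36% of its change in bond order. C3-N8 and N4-C1 are about equally far along at the transition state. On average the two breaking bonds stand at 38% of their change in bond order at the transition state. The blind forecast that the transition state would be central does not hold: the saddle point is early.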